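The groups on and next to the reacting atoms can be read directly from the drawn reaction: `COC(=O)[C:6]#[N+:4][N-:7]C.Fc1ccc([C:5]#[CH:3])cc1>>COC(=O)[c:6]1[n:4][n:7](C)[c:5](-c2ccc(F)cc2)[cH:3]1`. The step drawn here, read from left to right, is a 1,3-dipolar cycloaddition of a nitrile imine to an alkyne. In the nitrile imine, C6 carries a methyl ester through its carbonyl carbon and is triply bonded to N4, which bears a formal positive charge. N4 is singly bonded to N7, which bears a formal negative charge and a methyl group. The alkyne has two different ends: C5 carries a phenyl ring with a fluorine para to the point of attachment, and C3 carries a hydrogen. The product pairs these ends with those of the nitrile imine in one orientation. C6-C3 forms between the ester-bearing carbon and the hydrogen-bearing carbon, and N7-C5 forms between the methylated nitrogen and the aryl-bearing carbon. These two new bonds close a five-membered ring, a pyrazole, made of C6, N4, N7, C5 and C3. C6-N4 and C3-C5, each drawn as a triple bond in its reactant, are ring bonds in the product, and the formal charges on N4 and N7 are gone from the drawing. The methyl group on N7 and the aryl group on C5 stand on adjacent ring atoms, and N4, which carries no substituent, lies between N7 and the ester-bearing C6. One level serves throughout, B3LYP-D3(BJ)/def2-SVP, and the energies are electronic; a barrier is counted from the separated molecules; no structure was relaxed in a solvent model: each such model acts on the gas-phase geometries as they are. For this step a barrier of 2.0 kcal/mol in the gas phase stands beside one of 3.4 kcal/mol in a conductor-like polarizable continuum model of toluene, a shift of +1.4 kcal/mol with the change of medium. In the class as counted, 341 steps, the barrier shifts by a median of +1.2 kcal/mol, in eight of ten steps by +0.8 kcal/mol to +1.7 kcal/mol; this step, itself counted, lies within that span. When a further step of the class is taken up, its barrier in the gas phase plus 1.2 kcal/mol stands for the one in the conductor-like model of toluene, plus or minus 0.5 kcal/mol (so far does the span reach from its median); the margin is as wide as the shift scatters in the class and says nothing of a model's accuracy. Carried out on this step, the rule gives 2.0 kcal/mol plus 1.2 kcal/mol, that is 3.2 kcal/mol; the barrier computed in the conductor-like model of toluene is 3.4 kcal/mol; the gap, 0.2 kcal/mol, lies inside the margin; the barrier in the gas phase, left as it is, lies 1.4 kcal/mol from the value computed in the conductor-like model of toluene.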